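Let us start with what is drawn on the board. The reactant `C=C=[C:2]=[CH:3][NH2:5]` is a chain of four carbons with cumulated double bonds, and its last carbon, C3, carries two things: the hydrogen H3 and the amino group with N5. Its neighbour C2 sits inside the cumulene and carries no hydrogen. In the product `C=C=[CH:2][C-:3]=[NH2+:5]` the hydrogen stands on C2, C3 is drawn with a negative formal charge, and N5 is drawn with a positive one. So C2-H3 forms and C3-H3 breaks. The three reacting atoms C2, C3 and H3 make a ring of three atoms at the transition state.

What would one expect from these drawings alone? The forecaster reasoned that a hydrogen moving between neighbouring unsaturated carbons should pass through a bridged arrangement with poor overlap, and that this should be costly in itself. It reasoned that the amino group would steady the carbon left behind and that this should take something off the cost. The forecaster thought the charge-separated product would lie high above the reactant, so it expected a transition state that looks like the product, a late one. It expected C3-H3 to be stretched before C2-H3 has developed. The forecaster pictured a single bridged saddle with no intermediate or plateau, and it expected the path to run in one stage.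

Now we walk along the path. Two conventions go up in the corner of the board. For the energies, unless something else is named, an energy here is an electronic energy at B3LYP-D3(BJ)/def2-SVP in the gas phase, and a barrier is counted from the minimum at the reactant end of the path. For the bonding, the charges are IAO charges and the bond orders are of Wiberg's kind, in the IAO basis.

We look at the hydrogen on the way up the climb and ask where it stands between its two carbons: 27% into the stretch of the path in which the bonds change, the electronic energy at B3LYP-D3(BJ)/def2-SVP in the gas phase stands at 52.8 kcal/mol above the minimum at the reactant end of the path; C2-H3 is 1.48 Å long (bond order 0.20), C3-H3 is 1.23 Å long (0.67).

Where does the top of the hill lie on this scale? In the calculation, the transition state comes at 46% of the stretch of the path in which the bonds change. On the position of that saddle, the blind forecast that the transition state would be late does not hold: judged by how far the bond changes have come, the transition state is central.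

How high is it? The path's own top gives a barrier in electronic energy above the minimum at the reactant end of the path at B3LYP-D3(BJ)/def2-SVP in the gas phase that comes to 59.9 kcal/mol. A single point on the same geometries returns a barrier in electronic energy above the minimum at the reactant end of the path at ωB97M-V/def2-TZVP//B3LYP-D3(BJ)/def2-SVP in the gas phase that comes to 58.9 kcal/mol. The blind forecast of 58.0 kcal/mol for the barrier in electronic energy above the minimum at the reactant end of the path at B3LYP-D3(BJ)/def2-SVP in the gas phase came out 1.9 kcal/mol too low, which counts as a hit.

Next we ask about the sequence of the two bonds to hydrogen. For the new bond, C2-H3 is half changed at 46% of the stretch of the path in which the bonds change. For the old one, C3-H3 is half changed at 41% of that stretch. As for the sequence itself, the blind forecast that C3-H3 would change before C2-H3 along the path stays open: the calculation does not settle it.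

Then there is the form of the profile as a whole. The forecast that the path would run in one stage holds: the path runs in one stage.

Finally we go to the product side and look once more at H3 and its two carbons, close to the end of the stretch: 92% into the stretch of the path in which the bonds change, the electronic energy at B3LYP-D3(BJ)/def2-SVP in the gas phase stands at 43.5 kcal/mol above the minimum at the reactant end of the path; C2-H3 is 1.13 Å long (bond order 0.80), C3-H3 is 1.83 Å long (0.06).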